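`ClC=[C:1]=[O:8].CO[CH:6]=[C:3]=O`

The bonds to be made are C6-C1 and C3-O8, and the bonds to be taken down from double to single are C6-C3 and C1-O8, all four in this reaction: `ClC=[C:1]=[O:8].CO[CH:6]=[C:3]=O>>CO[C@@H:6]1/[C:1](=C/Cl)[O:8][C:3]1=O`. As drawn, from left to right, this step is a [2+2] cycloaddition of two ketenes to a 4-alkylidene beta-lactone (the diketene type).

What are the two partners? One is chloroketene, `[O:8]=[C:1]=CCl`. Its central carbon is C1 and its oxygen is O8, so C1-O8 is the carbon-oxygen double bond of this ketene. C1 carries one other double bond, to the carbon that bears the chlorine and a hydrogen. The other partner is methoxyketene, `CO[CH:6]=[C:3]=O`. Its central carbon is C3, which carries an unlabelled oxygen by a double bond. Its end carbon is C6, and C6-C3 is the carbon-carbon double bond of this ketene.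

What sits at the reacting atoms? C6 bears a hydrogen and the methoxy group, so the oxygen of that group stands directly on a reacting atom. The chlorine stands on no reacting atom: it sits on the carbon next to C1. O8 bears nothing beyond its bond to C1.

Which atoms join? C6-C1 forms, and it links the end carbon of methoxyketene to the central carbon of chloroketene. C3-O8 forms, and it links the central carbon of methoxyketene to the oxygen of chloroketene. C6-C3 drops to a single bond, and C1-O8 drops to a single bond. No bond breaks outright.

What does the product look like? It is `CO[C@H:6]1[C:3](=O)[O:8]/[C:1]1=C\Cl`, with a four-membered ring of C6, C1, O8 and C3. C3 keeps its unlabelled oxygen as the carbonyl group of the lactone. C1 keeps its double bond to the carbon with the chlorine, and that double bond now stands outside the ring. C6, with its hydrogen and its methoxy group, lies between C1 and C3 and is now a stereocentre.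

Where on the path from the two ketenes to this ring does the saddle point lie, and where does that place the step among its like?

A bond's progress is the share made of its change in Wiberg bond order from end to end of the path; the energies, electronic, in the gas phase, at B3LYP-D3(BJ)/def2-SVP, count from the complex of the two partners. This step's barrier is 12.4 kcal/mol and its reaction energy -37.3 kcal/mol. The saddle point has C6-C1 at 1.93 Å (bond order 0.41) and C3-O8 at 2.48 Å (bond order 0.11). At the saddle point the two forming bonds have come 27% of their way on the mean; its class, 251 steps computed alike, has a median of 33%, with eight of ten from 26% to 44%: this step lies at the lower edge of that span, within a point of its end. Up to a reaction energy of -30.8 kcal/mol, their median, these steps make up the more downhill half, with saddle points at a median of 28%; the other half at 39%: in this class the bonds have come less far at the saddle points of the more downhill steps; this step is of the more downhill half. From class to class: of the 87 classes computed alike, the third whose median reaction energies are the most downhill (-107.9 kcal/mol to -31.5 kcal/mol) has its classes' saddle points at a median of 27%, the middle third 39%, the third at the uphill end (-9.5 kcal/mol to +39.7 kcal/mol) 51%; this step's class, at -30.8 kcal/mol, is of the middle third; for related steps textbooks know this direction, the more downhill the earlier the saddle point, as the Hammond postulate. In 97 of every 100 steps of this step's class the bond that stands in C6-C1's place is further along at the saddle point than the one in C3-O8's, in 0 the other way round; in 3 the two are level or no call can be made; in this step C6-C1 is the further along. Eight of ten or more of the steps of this step's class keep within 11 points of its median; allow for as much on a next step of the class; less far the more downhill that next step is.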